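A sceptic starts with what the drawing alone can settle. The hydrogen member is `[CH2:9]=[CH:4][CH:8]=[CH2:1].Fc1c(F)c(F)c(C[CH:6]=[O:2])c(F)c1F>>Fc1c(F)c(F)c(C[C@@H:6]2[CH2:9][CH:4]=[CH:8][CH2:1][O:2]2)c(F)c1F`, and the chloro member is `Cl/[CH:1]=[CH:8]/[CH:4]=[CH2:9].Fc1c(F)c(F)c(C[CH:6]=[O:2])c(F)c1F>>Fc1c(F)c(F)c(C[C@@H:6]2[CH2:9][CH:4]=[CH:8][C@H:1](Cl)[O:2]2)c(F)c1F`. In both, the aldehyde carbon C6 carries a methylene group bearing a pentafluorophenyl ring, and O2 is the carbonyl oxygen. C9 is a methylene end of the diene in both. The one change sits at the other end of the diene: C1, an atom that gains a bond to O2, carries a chlorine in the chloro member where the hydrogen member has a hydrogen. C9-C6 and C1-O2 form, and the product has a six-membered ring. C6-O2, C9-C4 and C8-C1 drop to single bonds, and C4-C8 rises to a double bond.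

What should a chlorine do at that position? The forecaster reasoned that C9-C6 would form well ahead of C1-O2. It expected C1 to carry positive charge at the transition state with O2 still distant. The forecaster thought that chlorine lone pairs would feed that centre, while its inductive pull would lower the occupied orbital of the diene. The forecaster judged that the donation should outweigh the inductive penalty. The forecaster concluded that the chloro member would have the lower barrier, and it guessed a size for the gap.

Unless the sentence names something else, read every energy as electronic energy at ωB97M-V/def2-TZVP on geometries from B3LYP-D3(BJ)/def2-SVP in the gas phase and every barrier as measured from the separated molecules. The blind forecast that the chloro member would have the lower barrier holds: the barrier in electronic energy above the separated molecules at ωB97M-V/def2-TZVP//B3LYP-D3(BJ)/def2-SVP in the gas phase for the chloro member, 22.6 kcal/mol, is lower than that for the hydrogen member, 24.1 kcal/mol. Put as one difference between the members, the barrier in electronic energy above the separated molecules at ωB97M-V/def2-TZVP//B3LYP-D3(BJ)/def2-SVP in the gas phase of the chloro member lies 1.5 kcal/mol below that of the hydrogen member. As for the size of that difference, the blind forecast of 1.5 kcal/mol for the gap by which the chloro member would lie below the other, both barriers taken in electronic energy above the separated molecules at ωB97M-V/def2-TZVP//B3LYP-D3(BJ)/def2-SVP in the gas phase, came out exactly right, which counts as a hit.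

What has to be known next is the geometry of each saddle point. The calculation follows the endo path in both members, with six reacting atoms in the ring at the transition state. The chlorine stands on C1. How long is C1-O2 in each member? C1-O2 at the transition state of the chloro member, 2.11 Å, is longer than that bond at the transition state of the hydrogen member, 2.04 Å. And C9-C6, at the opposite end of the diene? C9-C6 at the transition state of the chloro member, 1.96 Å, is shorter than that bond at the transition state of the hydrogen member, 2.05 Å.

Lengths alone leave open how far each bond has changed. Bond orders are Wiberg bond orders in the IAO basis, at B3LYP-D3(BJ)/def2-SVP. Which bond is further along in the chloro member? At the transition state of the chloro member, C9-C6 is further along than C1-O2. How far have the two forming bonds come in each member? The mean share of their change in bond order that the two forming bonds have made at the transition state of the hydrogen member, 42%, and that at the transition state of the chloro member, 40%, are about the same. How evenly do they change? The synchronicity at the transition state of the hydrogen member, 0.85, is larger than that at the transition state of the chloro member, 0.69. Where on the path does each saddle point stand? The transition state of the hydrogen member is central, and the transition state of the chloro member is early.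

A careful reader also asks where the step ends. The reaction energy in electronic energy between the separate, relaxed molecules of the two sides at ωB97M-V/def2-TZVP//B3LYP-D3(BJ)/def2-SVP in the gas phase for the chloro member, -31.4 kcal/mol, is lower than that for the hydrogen member, -29.1 kcal/mol.

Does the C9-C6 distance at the transition state go along with the barrier here?

In this pair the lower barrier in electronic energy above the separated molecules at ωB97M-V/def2-TZVP//B3LYP-D3(BJ)/def2-SVP in the gas phase goes with the shorter C9-C6 distance at the transition state.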